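How far along its path does the saddle point of this step lie, `C[C:7]#[N+:6][O-:1].C/[CH:3]=[CH:2]/C=O>>C[C:7]1=[N:6][O:1][C@H:3](C)[C@H:2]1C=O`, and does the step go with others of its kind?

Begin with what has to be made and what has to give way. C7-C2 forms and O1-C3 forms: these are the two new bonds. C7-N6 drops to a double bond, and C2-C3 drops to a single bond. N6-O1 is a single bond in both drawings, and the drawn structures mark no bond as broken outright.

As drawn, from left to right, this step is a 1,3-dipolar cycloaddition of a nitrile oxide to an alkene.

Now take the molecules one at a time, and look at what each carries at its reacting atoms. One molecule, `C[C:7]#[N+:6][O-:1]`, is a chain of four heavy atoms. A methyl group sits on C7, C7 is triply bonded to N6, and N6 is singly bonded to O1. N6 carries a formal positive charge and O1 a formal negative charge, and O1 has no other neighbour. The other molecule, `C/[CH:3]=[CH:2]/C=O`, has its double bond between C2 and C3. C3 bears a methyl group and one hydrogen. C2 bears a formyl group and one hydrogen, which places the carbon-oxygen double bond of the aldehyde right next to a reacting atom. Each end of this double bond therefore has a different group on it, and the drawing says which end meets which atom: the formyl-bearing C2 joins C7, and the methyl-bearing C3 joins O1.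

Next read the product, `C[C:7]1=[N:6][O:1][C@H:3](C)[C@H:2]1C=O`, around its ring. Start at C7, which keeps its methyl group and is now double-bonded to N6. From N6 go to O1, from O1 to C3, from C3 to C2, and from C2 back to C7, so the chain of the one molecule and the two carbons of the other have closed on each other. The formal charges on N6 and O1 are gone. C3 still holds its methyl group and C2 its formyl group, and both carbons are now drawn as stereocentres, each with one hydrogen.

Between these two ends lies the transition state, where the reacting atoms form a ring of five atoms and the aldehyde's carbonyl group is s-trans to the reacting C2-C3 double bond.

At B3LYP-D3(BJ)/def2-SVP in the gas phase: electronic energies, counted from the complex of the two partners; a bond's progress is the share made of its change in Wiberg bond order between the path's two ends. 14.9 kcal/mol is the barrier, -28.2 kcal/mol the reaction energy. At the saddle point C7-C2 measures 2.22 Å (bond order 0.27) and O1-C3 measures 2.17 Å (bond order 0.29). On the mean the two forming bonds have come 30% of their way at the saddle point; the 1,461 steps of its class computed alike show a median of 26%, eight of ten between 21% and 31%: this step lies at the upper edge of that span, within a point of its end. These steps split at their median reaction energy, -34.6 kcal/mol: the more downhill half has its saddle points at a median of 24%, the other half at 29%: in this class the bonds have come less far at the saddle points of the more downhill steps; this step is of the less downhill half. Its class beside two others computed alike, in the order of their median reaction energies; each gives that median and the median of how far the bonds have come at the saddle points: this step's own class, 1,461 steps: -34.6 kcal/mol, 26%; 614 steps of the kind a hetero-Diels-Alder reaction of a diene with a heterodienophile: -15.4 kcal/mol, 43%; 152 steps of the kind a [1,5]-sigmatropic shift of a silyl group around a cyclopentadiene ring: +1.4 kcal/mol, 51%. Eight of ten or more of the steps of this step's class keep within 5 points of its median; allow for as much on a next step of the class; less far the more downhill that next step is. For steps of this kind the more reliable ωB97M-V/def2-TZVP puts the reaction energy about 10 kcal/mol lower than B3LYP-D3(BJ)/def2-SVP does, which would make it about -38 kcal/mol for this step. At ωB97M-V/def2-TZVP the median reaction energy for this step's class would be about -45 kcal/mol in place of -34.6 kcal/mol.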